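Let me read the drawing. Here is the step: `COC(=O)C[N+:1](=[CH2:2])[O-:8].C/[CH:9]=[CH:7]/C(F)(F)F>>COC(=O)C[N:1]1[CH2:2][C@H:7](C(F)(F)F)[C@@H:9](C)[O:8]1`. The nitrone is `[CH2:2]=[N+:1]([O-:8])CC(=O)OC` and the alkene is `C/[CH:9]=[CH:7]/C(F)(F)F`. N1 carries a methylene arm that ends in the ester group. C2 is the bare methylene end, with two hydrogens and nothing else. O8 sits on N1 and holds the negative formal charge, N1 the positive one. On the alkene, C9 bears a methyl group and C7 bears the trifluoromethyl group. Each of those two carbons keeps one hydrogen. The two groups stand on opposite sides of the double bond.

As drawn, from left to right, this step is a 1,3-dipolar cycloaddition of a nitrone to an alkene.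

I write down what changes. Two bonds form: C2-C7 and O8-C9. C2-N1 drops to a single bond. C7-C9 drops to a single bond. The drawing pairs C2 with the carbon bearing the trifluoromethyl group and O8 with the carbon bearing the methyl group. N1, C2, C7, C9 and O8 end up in a five-membered ring. The formal charges on N1 and O8 are gone in the product. The transition state on this path is endo, with methyl as the reference group.

Now I need numbers, and I fix my terms. By bond order is meant the Wiberg bond order in the IAO basis, by charge the IAO charge. Unless something else is named, barriers are counted from the complex of the two partners and given in electronic energy, in the gas phase, at B3LYP-D3(BJ)/def2-SVP.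

I look at C2 and C7, then at O8 and C9. 1% of the way along the stretch of the path in which the bonds change, the electronic energy at B3LYP-D3(BJ)/def2-SVP in the gas phase lies 4.8 kcal/mol above the complex of the two partners; C2-C7 measures 2.80 Å (bond order 0.05), O8-C9 measures 2.54 Å (0.06).

Where does the transition state lie? The transition state lies at 48% of the stretch of the path in which the bonds change.

How high does it stand? The calculation gives a barrier that comes to 13.3 kcal/mol above the complex of the two partners, in electronic energy at B3LYP-D3(BJ)/def2-SVP in the gas phase. Beside it stands a barrier that comes to 17.0 kcal/mol above the complex of the two partners, in electronic energy at ωB97M-V/def2-TZVP//B3LYP-D3(BJ)/def2-SVP in the gas phase.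

Is this transition state early or late? Early or late is judged here by the bond orders: on average the two forming bonds have come 36% of their way at the transition state (early under 40%, late over 60%), which makes it early; the place on the way, in per cent of the stretch, is a second measure. The path runs in one stage.

I go back to C2-C7 and O8-C9. 98% of the way along the stretch of the path in which the bonds change, the electronic energy at B3LYP-D3(BJ)/def2-SVP in the gas phase lies 18.6 kcal/mol below the complex of the two partners; C2-C7 measures 1.61 Å (bond order 0.93), O8-C9 measures 1.52 Å (0.88).

At 98% of that stretch the path is not yet at its end: the energy there lies 9.1 kcal/mol above the minimum at the product end of the path. The step carries a reaction energy that comes to -27.7 kcal/mol between the minima at the two ends of the path, in electronic energy at B3LYP-D3(BJ)/def2-SVP in the gas phase.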